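Start at the reactant end of the path, with the two molecules as drawn and every bond in its place: `CC(=O)[CH:6]=[N+:4]=[N-:3].C[C:9]#[C:5]C1CCC1>>CC(=O)[C@@H:6]1[N:4]=[N:3][C:9](C)=[C:5]1C1CCC1`. On one side stands `CC(=O)[CH:6]=[N+:4]=[N-:3]`. Its chain of three atoms runs C6, N4, N3. C6 carries a hydrogen and a carbonyl group with a methyl group on it, C6 is double-bonded to N4, which bears the formal plus charge, and N4 is double-bonded to N3, which bears the formal minus charge. On the other side stands `C[C:9]#[C:5]C1CCC1`: C5 and C9 share a triple bond, C9 carries a methyl group, and C5 carries a ring of four carbons.

The step drawn here, read from left to right, is a 1,3-dipolar cycloaddition of a diazo compound to an alkyne.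

Reading the two sides against each other, C5 ends up bonded to C6, and C9 ends up bonded to N3. These are the two bonds that form, C6-C5 and N3-C9, and they close a ring of five atoms: C6, N4, N3, C9 and C5. C6-N4 drops to a single bond. C5-C9, drawn triple on the left, is drawn double on the right, and it keeps the methyl group on C9 and the ring of four carbons on C5.

Unless the sentence names something else, read every energy as electronic energy at B3LYP-D3(BJ)/def2-SVP in the gas phase and every barrier as measured from the complex of the two partners. The charges are IAO charges and the bond orders are of Wiberg's kind, in the IAO basis. Three things are open for me as someone who plans reactions: where the top of the climb lies, how high it is, and how far the new bonds have come there.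

The atoms to watch are C6 and C5 on one side of the new ring, N3 and C9 on the other. 26% into the stretch of the path in which the bonds change, the electronic energy at B3LYP-D3(BJ)/def2-SVP in the gas phase stands at 22.1 kcal/mol above the complex of the two partners; C6-C5 is 2.37 Å long (bond order 0.20), N3-C9 is 2.28 Å long (0.21).

Where does the transition state lie? The transition state lies at 34% of the stretch of the path in which the bonds change. At that structure the reacting atoms form a ring of five atoms, and the carbonyl group on C6 is s-trans: its oxygen lies on the side of its bond to C6 away from the double bond C6-N4.

How high is that pass? It comes to a barrier of 23.0 kcal/mol in electronic energy above the complex of the two partners at B3LYP-D3(BJ)/def2-SVP in the gas phase, beside a barrier of 25.4 kcal/mol in electronic energy above the complex of the two partners at ωB97M-V/def2-TZVP//B3LYP-D3(BJ)/def2-SVP in the gas phase.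

How far have the two new bonds come at that point? The two forming bonds have made 28% of their change in bond order at the transition state, on average: by that measure (under 40% early, over 60% late) it is early; where it lies on the way, in per cent of the stretch, is another measure. The path has a single stage.

Look again at C6-C5 and N3-C9. 77% into the stretch of the path in which the bonds change, the electronic energy at B3LYP-D3(BJ)/def2-SVP in the gas phase stands at 5.4 kcal/mol below the complex of the two partners; C6-C5 is 1.77 Å long (bond order 0.83), N3-C9 is 1.76 Å long (0.82). The point at 77% of that stretch is not the path's end: its energy stands 32.3 kcal/mol above the minimum at the product end of the path. The step as drawn has a reaction energy that comes to -37.7 kcal/mol in electronic energy between the minima at the two ends of the path at B3LYP-D3(BJ)/def2-SVP in the gas phase.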